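`N#Cc1cccc([C:3]2=[CH:9][CH2:8][CH2:1]2)c1>>N#Cc1cccc([C:3]([CH:9]=[CH2:8])=[CH2:1])c1`

`COc1ccccc1[C:3]1=[CH:9][CH2:8][CH2:1]1>>COc1ccccc1[C:3]([CH:9]=[CH2:8])=[CH2:1]`

The two reactions drawn here belong to one class: read from left to right, each is an electrocyclic ring opening of a cyclobutene.

The 3-cyanophenyl member and the 2-methoxyphenyl member share one reacting core: a four-membered carbocycle with one ring double bond and a substituted benzene ring on one of the two alkene carbons. The labels are the same in both. C3 bears the benzene ring and is double-bonded to C9, which bears one hydrogen. C9 is bonded to the methylene carbon C8, C8 to the methylene carbon C1, and C1 back to C3. In both reactions C8-C1 breaks, and no new bond forms between atoms that were unbonded. C3-C1 rises to a double bond, C8-C9 rises to a double bond, and C9-C3 drops to a single bond. The one change lies on the benzene ring. In the 3-cyanophenyl member, a cyano group stands at the meta position, with one ring carbon between its point of attachment and the ring carbon bonded to C3. In the 2-methoxyphenyl member, a methoxy group stands at the ortho position, on the ring carbon next to the one bonded to C3. Neither group sits on a reacting atom or on an atom bonded to one. Each product is an open-chain conjugated diene, with methylene ends at C1 and C8 and the substituted benzene ring on the inner carbon C3.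

The level B3LYP-D3(BJ)/def2-SVP and the gas phase hold for every barrier here; gaps of 1.0 kcal/mol or less are left uncalled; both kinds of energy are asked on one set of geometries, optimised at B3LYP-D3(BJ)/def2-SVP, with the harmonic frequencies from there; a barrier means, for both members, the height above the reactant at its lowest located minimum; a free energy here means 298.15 K and an ideal gas at 1 atm for every molecule. The 3-cyanophenyl member's barrier stands at 35.4 kcal/mol and the 2-methoxyphenyl member's at 36.8 kcal/mol in electronic energy; the 3-cyanophenyl member's is the lower by 1.4 kcal/mol. In free energy, the 3-cyanophenyl member has a barrier of 33.8 kcal/mol and the 2-methoxyphenyl member one of 34.9 kcal/mol: the 3-cyanophenyl member has the lower one, by 1.1 kcal/mol. The change from electronic energy to free energy moves the 3-cyanophenyl member's barrier by -1.6 kcal/mol and the 2-methoxyphenyl member's by -1.9 kcal/mol; the gap between the two, counted as the 2-methoxyphenyl member's barrier less the 3-cyanophenyl member's, changes from +1.4 kcal/mol to +1.1 kcal/mol, by 0.3 kcal/mol. Over 177 counted pairs, made of 120 reactions of this class, 1.7 kcal/mol is the median size of a barrier's move and 0.4 kcal/mol that of a gap's; eight of ten gaps move by 0.7 kcal/mol or less; counted over the 110 pairs whose gap is called in electronic energy: the same order in free energy in 100, the other order in none, too close to call in 10; this pair is among those counted. If a further pair of this class is in question, the gap in free energy is estimated as the gap in electronic energy, plus or minus 0.7 kcal/mol in eight cases of ten; a barrier by itself moves by 1.7 kcal/mol in the median, at least twice as far as a gap (0.4 kcal/mol); the 0.7 kcal/mol comes from the spread of the gaps' moves and holds nothing of the error of the harmonic treatment. The gap of this pair moves by 0.3 kcal/mol, which lies within the 0.7 kcal/mol of eight in ten; the 3-cyanophenyl member has the lower barrier in electronic energy and in free energy alike: the order holds.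

How often such an estimate holds was counted on some computed cases of the class; for further cases it may hold less often.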